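`C[C@@H:9](c1cccc([N+](=O)[O-])c1)/[CH:3]=[CH:1]\[CH:7]=[CH2:2]`

Three groups besides the chain sit on the reacting carbon C9: the migrating hydrogen H9, a methyl group, and a phenyl ring that carries a nitro group at the meta position. The chain itself starts at C3, which is joined to C9. C3 is double-bonded to C1, C1 is singly bonded to C7, and C7 is double-bonded to the terminal methylene carbon C2. The starting structures are `[CH2:2]=[CH:7]/[CH:1]=[CH:3]\[C@@H:9](C)c1cccc([N+](=O)[O-])c1` and `[CH2:2]=[CH:7]/[CH:1]=[CH:3]\[C@H:9](C)c1cccc([N+](=O)[O-])c1`, which differ in the sense of the stereocentre at C9.

Each of them can pass H9 along to C2, and the two reactions as drawn are `C[C@@H:9](c1cccc([N+](=O)[O-])c1)/[CH:3]=[CH:1]\[CH:7]=[CH2:2]>>C/[C:9](c1cccc([N+](=O)[O-])c1)=[CH:3]\[CH:1]=[CH:7]/[CH3:2]` for the EZ-alkenes path and `C[C@H:9](c1cccc([N+](=O)[O-])c1)/[CH:3]=[CH:1]\[CH:7]=[CH2:2]>>C/[C:9](c1cccc([N+](=O)[O-])c1)=[CH:3]/[CH:1]=[CH:7]\[CH3:2]` for the ZZ-alkenes path. The starting structures are mirror images, and either enantiomer can take either path. The drawn changes are alike on both paths: H9-C2 forms and H9-C9 breaks. In the drawn product C9-C3 rises to a double bond, C3-C1 drops to a single bond, C1-C7 rises to a double bond and C7-C2 drops to a single bond. C2 has become a methyl group. The products are `[CH3:2]/[CH:7]=[CH:1]\[CH:3]=[C:9](/C)c1cccc([N+](=O)[O-])c1` and `[CH3:2]/[CH:7]=[CH:1]\[CH:3]=[C:9](\C)c1cccc([N+](=O)[O-])c1`. In both of them C2 and C3 stand on the same side of the C1-C7 double bond. At the C9-C3 double bond the two part ways. The EZ-alkenes product has the methyl group on the side of C1 and the ring across from it, and the ZZ-alkenes product has the ring on the side of C1 and the methyl group across from it.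

From the structures alone one would ask what these two arrangements at C9 should do to the barrier. The forecaster pictured C9 flattening toward a trigonal centre at the transition state. It reasoned that the methyl group and the ring would lie near the developing plane and that one of them would face C1. On the EZ-alkenes path the methyl group would take that inner position and the ring would stay outside. On the ZZ-alkenes path the ring would be turned inward and the methyl group would stay outside. The forecaster argued that a flat ring on the inner side would have to twist out of conjugation or press against the chain. The forecaster thought that a methyl group there would be a mild penalty. It reasoned that the nitro group would act alike on both paths. The forecaster expected that the EZ-alkenes path would have the lower barrier.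

What follows is electronic energy at ωB97M-V/def2-TZVP on geometries from B3LYP-D3(BJ)/def2-SVP in the gas phase, with each barrier counted from the reactant at its lowest located minimum, wherever nothing else is named. The blind forecast that the EZ-alkenes path would have the lower barrier does not hold: the barrier in electronic energy above the reactant at its lowest located minimum at ωB97M-V/def2-TZVP//B3LYP-D3(BJ)/def2-SVP in the gas phase on the EZ-alkenes path, 37.2 kcal/mol, and that on the ZZ-alkenes path, 38.1 kcal/mol, are about the same.

Set directly side by side, the barrier in electronic energy above the reactant at its lowest located minimum at ωB97M-V/def2-TZVP//B3LYP-D3(BJ)/def2-SVP in the gas phase of the ZZ-alkenes path and that of the EZ-alkenes path lie 0.9 kcal/mol apart, which counts as about the same. The EZ-alkenes path and the ZZ-alkenes path lie too close to name a winner.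

The end of each path comes next. For the first product the calculation finds a reaction energy on the EZ-alkenes path of -4.6 kcal/mol in electronic energy between the reactant and the product, each at its lowest located minimum at ωB97M-V/def2-TZVP//B3LYP-D3(BJ)/def2-SVP in the gas phase. The second product comes with a reaction energy on the ZZ-alkenes path of -4.6 kcal/mol in electronic energy between the reactant and the product, each at its lowest located minimum at ωB97M-V/def2-TZVP//B3LYP-D3(BJ)/def2-SVP in the gas phase. Placed next to each other, the reaction energy in electronic energy between the reactant and the product, each at its lowest located minimum at ωB97M-V/def2-TZVP//B3LYP-D3(BJ)/def2-SVP in the gas phase on the EZ-alkenes path, -4.6 kcal/mol, and that on the ZZ-alkenes path, -4.6 kcal/mol, are about the same.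

The next question concerns the two transition states themselves. Bond orders are Wiberg bond orders in the IAO basis and charges are IAO charges, at B3LYP-D3(BJ)/def2-SVP. The transition state is central in both paths. Two bonds carry the transfer of H9. H9-C9 and H9-C2 are about equally far along at the EZ-alkenes transition state, and at the ZZ-alkenes transition state, H9-C9 and H9-C2 are about equally far along. Going through the atoms at the two saddle points, the two paths are about the same in the mean share of their change in bond order that the two forming and breaking bonds have made, the charge on H9, the charge on C9, the charge on C2 and the synchronicity, all at the transition state.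

A second pair of barrier figures remains. The first path has a 32.7 kcal/mol barrier in electronic energy above the reactant at its lowest located minimum at B3LYP-D3(BJ)/def2-SVP in the gas phase on the EZ-alkenes path. The second path has a 33.5 kcal/mol barrier in electronic energy above the reactant at its lowest located minimum at B3LYP-D3(BJ)/def2-SVP in the gas phase on the ZZ-alkenes path. In direct comparison, the barrier in electronic energy above the reactant at its lowest located minimum at B3LYP-D3(BJ)/def2-SVP in the gas phase on the EZ-alkenes path, 32.7 kcal/mol, and that on the ZZ-alkenes path, 33.5 kcal/mol, are about the same.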